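The case opens with `C=C(N)C(C)C(N)=O`, written with labels as `C[CH:1]([C:2](N)=[O:5])[C:9](N)=[CH2:3]`. As drawn, C1 is a saturated carbon with four different neighbours: a methyl group, a hydrogen, the carbonyl carbon C2 of a primary amide, and the alkene carbon C9. C2 carries an amino group and the doubly bonded oxygen O5. C9 carries an amino group of its own and is doubly bonded to the terminal methylene carbon C3. The molecule thus joins an amide and an enamine unit at one saturated carbon.

In step 1 C3-C2 forms and C2-C1 breaks. Read off the drawings, this places the amide group, intact, on the other terminus of the three-carbon unit C1, C9, C3. The unit answers in kind: C3-C9 drops to a single bond, and C9-C1 rises to a double bond.

The reacting atoms C1, C2, C3 and C9 form a ring of four atoms at the saddle point. C2 stands there between the carbon it is bonded to in the reactant and the carbon it is bonded to in the product. How far is it from each? The optimised saddle-point geometry has 2.00 Å for C2-C1 and 1.96 Å for C3-C2 at the saddle point of step 1. A second gauge of this picture needs a definition: by bond order is meant the Wiberg bond order in the IAO basis, by charge the IAO charge, at B3LYP-D3(BJ)/def2-SVP on the data set's geometries. On this gauge C2 has a C2-C1 bond order of 0.44 at the saddle point of step 1 and a C3-C2 bond order of 0.49. The carbon frame beside it shows a C3-C9 bond order of 1.15 and a C9-C1 bond order of 1.17.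

The product of this step is `C/C=C(/N)CC(N)=O`, with labels `C/[CH:1]=[C:9](/N)[CH2:3][C:2](N)=[O:5]`. Here C1, with its methyl group, is an alkene carbon doubly bonded to C9. C9 bears an amino group. C3 is a saturated methylene carbon that links C9 to the amide carbon C2. The amide group itself, C2 with its amino group and O5, is drawn unchanged. The new double bond is drawn with a defined geometry, marked in the structure.

Before the next step, a word on the labels is due. One atom, one label, from the first structure to the last: that is our bookkeeping. Among like atoms of a molecule the calculations do not say which one carries a label on.

In step 2 C9-O5 forms and C9-C3 breaks. In the reactant of this step C9 is attached to the amide unit at its alpha carbon C3; in the product, `C=C(N)O/C(N)=C\C`, with labels `C/[CH:1]=[C:9](/N)[O:5][C:2](N)=[CH2:3]`, C9 is attached at the oxygen O5. C2-O5 drops to a single bond and C2-C3 rises to a double bond, which leaves C3 as a terminal methylene carbon. What was drawn as an amide appears in the product as an ether oxygen between two amino-substituted alkene carbons, C9 and C2.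

The reacting atoms C9, C3, C2 and O5 form a ring of four atoms at the saddle point. Where does C9 stand between the carbon and the oxygen? The computed geometry gives 2.04 Å for C9-O5 and 2.28 Å for C9-C3 at the saddle point of step 2. In bond orders, C9 has a C9-O5 bond order of 0.30 and a C9-C3 bond order of 0.33. Within the amide unit the saddle point shows a C2-C3 bond order of 1.25 and a C2-O5 bond order of 1.38.

From the first structure to the last, by the labels: C3-C2 and C9-O5 are there at the end and were not at the start; C2-C1 and C9-C3 were there at the start and are not at the end.

Each step is known only as three stationary pictures; what lies between them is not part of the data. How high do the two four-membered saddle points lie, and where does the last structure stand against the starting one?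

At B3LYP-D3/TZVP in the gas phase, all energies are electronic energies, without zero-point or thermal corrections; a barrier counts from the molecule before its step, optimised on its own. The energies are the RGD1 data set's own, at B3LYP-D3/TZVP; the set tied each saddle point to its reaction by a trained classifier and reports no path followed from any of them at a DFT level; bond orders and charges are ours, at B3LYP-D3(BJ)/def2-SVP on its geometries. The data set lists step 1 in the opposite direction: there the side told here as the reactant is listed as the product, and the barrier told here is counted from the data set's own energies of the saddle point and of that side.

No number here says that a molecule would take this road. Each step stands in the data set as an entry of its own, and we have laid them end to end: one entry's product is the next entry's reactant, and its energies in the two entries agree within 0.05 kcal/mol. The profile in kcal/mol, heights counted from the starting molecule: step 1, a barrier of 71.3 to a saddle point at 71.3, product at 0.7; step 2, a barrier of 81.0 to a saddle point at 81.7, product at 34.0.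

On how the two barriers stand to one another: the largest barrier is step 2's, 81.0 kcal/mol; the largest rise, 81.7 kcal/mol, runs from the starting molecule to step 2's saddle point; both end at that saddle point: judged by electronic energy, no step of this chain is called the slowest. Two saddle points flank the middle structure: from the product of step 1 it is 70.6 kcal/mol back over step 1's saddle point and 81.0 kcal/mol on over step 2's: the way back is the lower one. Height by height, the saddle point of step 2 lies 81.7 kcal/mol above the starting molecule: the product of step 1 lies 0.7 kcal/mol above the starting molecule, and step 2's barrier of 81.0 kcal/mol comes on top of that. As for the last structure, the end of this chain lies 34.0 kcal/mol above the starting molecule. Among all the stationary points, the saddle point of step 2, 81.7 kcal/mol above the starting molecule, is the highest point of this chain. Finally, the largest rise of this chain, 81.7 kcal/mol, runs from the starting molecule to the saddle point of step 2.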